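In `N[O:4][CH3:8].C/[CH:1]=[CH:2]\C>>C[CH:1]([C@@H:2](C)[O:4]N)[CH3:8]`, the bonds to be made are C8-C1 and O4-C2, and the bond to be broken is C8-O4. What changes in this step is this: a carbon-carbon bond forms, a carbon-oxygen bond forms, a carbon-oxygen bond breaks and a carbon-carbon double bond becomes a single bond; the class of this step holds steps that start from two molecules, taken from a public data set and computed anew, that share one pattern of such changes with it. For the class it counts which bonds change and which of them share an atom, nothing else in the molecules; no member has more than 10 non-hydrogen atoms.

What are the two molecules? One is methoxyamine: an amino group sits on O4, and O4 is bonded to the methyl carbon C8, which carries three hydrogens. The other is a butene, in which the double bond joins C1 and C2. Each of these two carbons bears one hydrogen and one methyl group, and the two methyl groups are drawn cis. Neither molecule carries a formal charge as drawn.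

What is new in the product? The two molecules give one product, and no atom is lost. C2-C1 drops to a single bond. C1 now bears two methyl groups, one of them C8, along with its hydrogen and C2. C2 bears its methyl group, its hydrogen and O4, and it is drawn as a stereocentre. O4 keeps its amino group.

Which atoms make up the reacting core? At the saddle point the reacting atoms C8, C1, C2 and O4 form a ring of four atoms. Each of the four bonds of that ring is a bond that changes in this step.

In this class two molecules meet at the saddle point; its barriers here are measured from the separated molecules, at B3LYP-D3(BJ)/def2-SVP, on that level's own geometries and harmonic frequencies, each gas ideal at 1 atm, 298.15 K. A Gibbs free energy of activation adds to the electronic barrier the changes in zero-point energy, thermal enthalpy and, times minus the temperature, entropy. +10.9 kcal/mol: that is the correction of this step, whose barrier is 68.2 kcal/mol in electronic energy and 79.1 kcal/mol in free energy. Taken alone the entropy term amounts to +12.3 kcal/mol; joining two freely moving molecules into one unit at the saddle point trades translation and rotation for vibration. In the 170 steps counted for this class the median correction is +12.6 kcal/mol, four in five from +9.8 kcal/mol to +14.2 kcal/mol; this step's correction lies inside that range. On a further step of the class add 12.6 kcal/mol to the electronic barrier and keep a margin of 2.8 kcal/mol: that held in at least four of five counted steps. Here: 68.2 kcal/mol plus 12.6 kcal/mol makes 80.8 kcal/mol, against 79.1 kcal/mol computed: 1.7 kcal/mol apart, inside the margin. This step's electronic barrier is better taken from ωB97M-V/def2-TZVP, which on the same geometries gives 76.8 kcal/mol.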